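`COc1cccc[c:6]1[O:1][C:3](SC)=[S:4]>>COc1cccc[c:6]1[S:4][C:3](SC)=[O:1]`

`CS[C:3](=[S:4])[O:1][c:6]1ccccc1C1OCCO1>>CS[C:3]([S:4][c:6]1ccccc1C1OCCO1)=[O:1]`

The two reactions drawn here belong to one class: read from left to right, each is a 1,3 shift of an aryl group from oxygen to sulfur in O-aryl thiono compounds.

One group is the single change between the two structures: the methoxy member has a methoxy group on the benzene ring, and the 1,3-dioxolan-2-yl member has a 1,3-dioxolan-2-yl group at that same ring position. The methoxy group is tied to the ring through its oxygen. The 1,3-dioxolan-2-yl group is a saturated five-membered ring with two oxygens, tied to the benzene ring through the carbon between those oxygens. The rest of the two starting materials is identical. Each is a benzene ring whose carbon C6 carries O1, and O1 is joined to C3. C3 has a double bond to the sulfur S4 and a single bond to a methylsulfanyl group. In both reactions the new bond C6-S4 forms and C6-O1 breaks. In the same step O1-C3 rises to a double bond and C3-S4 drops to a single bond. The changed group sits on the ring carbon next to C6, and it stands on no atom that makes or breaks a bond. The methylsulfanyl group stays on C3. Each product has C6 bonded to S4, S4 bonded to C3, and C3 as a carbonyl carbon with O1 as its oxygen.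

Two barriers that lie 1.0 kcal/mol or less apart count as too close to call; the barriers are given in electronic energy, all of them at B3LYP-D3(BJ)/def2-SVP; the geometries come from the gas phase for both media; for either member a barrier is the height above the reactant at its lowest located minimum.

In the gas phase the barrier is 41.5 kcal/mol for the methoxy member and 40.7 kcal/mol for the 1,3-dioxolan-2-yl member: 0.8 kcal/mol apart, and so too close to call.

In a conductor-like polarizable continuum model of toluene, the methoxy member has a barrier of 41.9 kcal/mol and the 1,3-dioxolan-2-yl member one of 40.8 kcal/mol: the two lie 1.1 kcal/mol apart, and the 1,3-dioxolan-2-yl member has the lower barrier.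

Set against the gas phase, the conductor-like model of toluene moves the methoxy member's barrier by +0.4 kcal/mol and the 1,3-dioxolan-2-yl member's by +0.1 kcal/mol; the gap, the 1,3-dioxolan-2-yl member's barrier less the methoxy member's, goes from -0.8 kcal/mol to -1.1 kcal/mol: a move of 0.3 kcal/mol.

With 160 pairs of 145 reactions of this class counted, the same change of medium moves a barrier by 0.2 kcal/mol in the median and a pair's gap by 0.1 kcal/mol, sizes without sign; eight of ten gaps move by 0.3 kcal/mol or less; of the 41 pairs whose gap is called in the gas phase, the order in the conductor-like model of toluene is the same in 33, the reverse in none and too close to call in 8; the class's count takes in this pair too.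

If a further pair of this class is in question, the gap in the gas phase stands for the gap in the conductor-like model of toluene, give or take 0.3 kcal/mol in eight cases of ten; a single barrier is another matter: its median move, 0.2 kcal/mol, is at least twice the gap's, 0.1 kcal/mol; what is counted is what the change of medium does to a pair's gap, not the error of the continuum model.

For this pair the gap's move is 0.3 kcal/mol: within the 0.3 kcal/mol that covers eight cases of ten; too close to call in the gas phase, the pair's order is called in the conductor-like model of toluene: the 1,3-dioxolan-2-yl member has the lower barrier.

How often such an estimate holds was counted on some computed cases of the class; for further cases it may hold less often.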